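Start with what you can read off the drawing, `O=C(C(F)(F)F)[C:6]1=[CH:2][CH:1]=[CH:4][C@H:7]1[SiH3:3]>>O=C(C(F)(F)F)[C:6]1=[CH:7][C@H:4]([SiH3:3])[CH:1]=[CH:2]1`: a silyl group and a hydrogen sit on C7, and a trifluoroacetyl group sits on C6, the ring neighbour of C7. As drawn, from left to right, this step is a [1,5]-sigmatropic shift of a silyl group around a cyclopentadiene ring.

What is the reactant? It is a ring of five carbons, C6, C2, C1, C4 and C7, in that order around the ring. C2-C6 and C4-C1 are its two double bonds. C7 has single bonds to both of its ring neighbours, C6 on one side and C4 on the other. C6 bears the carbonyl carbon of the trifluoroacetyl group, and C2, C1 and C4 each bear one hydrogen. And the silicon atom? Si3 bears three hydrogens, and its one bond to carbon is the bond to C7.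

Where does Si3 go? It goes to C4, the other ring neighbour of C7. Si3-C4 forms and Si3-C7 breaks. What happens to the ring bonds? C7-C6 rises to a double bond, and C1-C2 rises to a double bond. C4-C1 drops to a single bond, and C2-C6 drops to a single bond. And the trifluoroacetyl group? Its carbonyl carbon stays on C6, and its oxygen and three fluorines stay as drawn on both sides. What is new in the product? C4 now bears the silyl group and its hydrogen, and C7 bears one hydrogen and has its new double bond to C6.

Both barriers are electronic energies in the gas phase, counted from the reactant at its lowest located minimum, on geometries from B3LYP-D3(BJ)/def2-SVP. -0.2 kcal/mol: by so much this step's barrier moves from B3LYP/def2-SVP, 14.5 kcal/mol, to B3LYP-D3(BJ)/def2-SVP, 14.3 kcal/mol. Among the 212 steps of its class computed alike the median move is -0.4 kcal/mol; between -1.1 kcal/mol and +0.4 kcal/mol lie eight of ten: this step lies inside that span. Between B3LYP/def2-SVP and B3LYP-D3(BJ)/def2-SVP the class's median move is small, -0.4 kcal/mol: on a next step of this class computed alike it is the allowance that counts: 0.8 kcal/mol around the barrier at B3LYP/def2-SVP with the median added, as in eight of ten or more of these steps. On this step itself 14.5 kcal/mol with the median added gives 14.1 kcal/mol, 0.2 kcal/mol from the 14.3 kcal/mol at B3LYP-D3(BJ)/def2-SVP: within that allowance.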